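The bonds to be made and broken stand in the drawn reaction `c1c([C@](OCc2ccccc2)(C(F)(F)F)C#CC2CC2)[c:8](nc(C)c1CC)[O-:4].[CH3:9][Cl:3]>>[C@](c1cc(c(n[c:8]1[O:4][CH3:9])C)CC)(C#CC1CC1)(OCc1ccccc1)C(F)(F)F.[Cl-:3]`: O4-C9 forms and C9-Cl3 breaks. What happens here is a displacement of halide from an alkyl halide by an aryloxide. O4 is the oxygen on C8 and carries the formal negative charge of the substrate. The substrate's nitrogen-containing ring has six atoms. C8 is bonded on one side to the ring nitrogen and on the other to a ring carbon that bears a stereocentre with three groups on it: a trifluoromethyl group, a benzyloxy group and a cyclopropylethynyl group. C9 is a methyl carbon, with three hydrogens and Cl3 as its only neighbours. On the product side O4 bears the methyl group and Cl3 is a chloride ion.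

Three questions are open. How long are O4-C9 and C9-Cl3 in the transition state? What are their bond orders there? How high is the barrier?

The chloromethane has C9-Cl3 of length 1.81 Å in the path's first minimum. The saddle point shows O4-C9 of length 1.99 Å and C9-Cl3 at 2.27 Å in the transition structure. The methoxy group has O4-C9 measuring 1.43 Å at the end of the path. What do bond orders add for the saddle point? Here, Wiberg bond orders and charges were taken from GFN2-xTB. The transition state has a bond order of 0.38 for O4-C9 in the transition state and a bond order of 0.49 for C9-Cl3. The ring carbon and its oxygen, drawn singly bonded on both sides of the reaction, come out with a bond order of 1.34 for C8-O4. Which partner gives electrons? The substrate has given up charge at the saddle point, and the chloromethane has taken up charge at the transition state.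

The energy comes next. A neural network potential named OrbMol v2 provided the energies and geometries. For this last question, values are gas-phase free energy (298 K and 1 atm, Grimme's treatment of low modes), counted from the complex of the two partners, save where noted. For this step the calculation yields a 17.8 kcal/mol barrier. The barrier is that of one initial conformer. The potential was fitted to ωB97M-V/def2-TZVPD.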